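`CC/[CH:8]=[N+:7](/C)[O-:4].C[CH:3]=[CH2:9]>>CC[C@@H:8]1[N:7](C)[O:4][C@@H:3](C)[CH2:9]1`

`CC/[CH:8]=[N+:7](/C)[O-:4].C[Se][CH:3]=[CH2:9]>>CC[C@@H:8]1[N:7](C)[O:4][C@@H:3]([Se]C)[CH2:9]1`

The two reactions drawn here belong to one class: read from left to right, each is a 1,3-dipolar cycloaddition of a nitrone to an alkene.

The nitrone is the same in both reactions. C8 is double-bonded to N7 and carries an ethyl group; N7 carries a positive charge, a methyl group and O4; O4 carries a negative charge. The alkene also keeps one part unchanged: C9 is a methylene end, double-bonded to C3. In the methyl member the alkene is propene, with a methyl group on C3. In the methylseleno member a methylseleno group takes that place, joined to C3 through its selenium atom. This group is the one change in the pair, and it sits on C3, an atom that gains a bond. The bond changes are common to both reactions. C8-C9 forms and O4-C3 forms, while C8-N7 drops to a single bond and C9-C3 drops to a single bond. Each product is a saturated ring of five atoms, running O4, N7, C8, C9, C3 and back to O4, with no formal charges left. N7 keeps its methyl group and C8 its ethyl group. C3 carries methyl in one product and methylseleno in the other.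

Gaps of 1.0 kcal/mol or less are left uncalled; the energies in both media rest on the geometries optimised in the gas phase; a barrier means, for both members, the height above the separated molecules; electronic energy and the level B3LYP-D3(BJ)/def2-SVP apply to every barrier here. Each member's transition state is the endo one; the exo paths are not compared here. In the gas phase one finds a barrier of 10.0 kcal/mol for the methyl member and of 7.6 kcal/mol for the methylseleno member: the two lie 2.4 kcal/mol apart, and the methylseleno member has the lower barrier. In a conductor-like polarizable continuum model of acetonitrile, the methyl member has a barrier of 12.9 kcal/mol and the methylseleno member one of 11.9 kcal/mol; the gap, 1.0 kcal/mol, is too close to call. The barriers move by +2.9 kcal/mol for the methyl member and by +4.3 kcal/mol for the methylseleno member between the gas phase and the conductor-like model of acetonitrile; taken as the methylseleno member's barrier less the methyl member's, the gap is -2.4 kcal/mol in the gas phase and -1.0 kcal/mol in the conductor-like model of acetonitrile, a move of 1.4 kcal/mol. With 348 pairs of 443 reactions of this class counted, a single barrier moves by a median of 3.1 kcal/mol, the gap of a pair by a median of 0.5 kcal/mol, signs left aside; eight of ten gaps stay within 1.0 kcal/mol; of the 252 pairs with a called gap in the gas phase the order is the same in the conductor-like model of acetonitrile for 222, the other way round for 2 and too close to call for 28; this pair is one of those counted. Should a further pair of this class come up, the gap in the conductor-like model of acetonitrile is estimated as the gap in the gas phase, plus or minus 1.0 kcal/mol in eight cases of ten; the barriers themselves move at least twice as far: 3.1 kcal/mol in the median against 0.5 kcal/mol; these numbers leave aside how near the continuum model comes to the truth. For this pair the gap's move is 1.4 kcal/mol: beyond the 1.0 kcal/mol that covers eight cases of ten; the methylseleno member has the lower barrier in the gas phase; in the conductor-like model of acetonitrile the two are too close to call.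

How often such an estimate holds was counted on some computed cases of the class; for further cases it may hold less often.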